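Read as drawn, `N#Cc1cccc([C:5]#[N+:2][N-:1][C:10]2=[C:7]([CH3:8])CCC2)c1>>N#Cc1cccc(/[CH:5]=[N:2]/[N:1]=[C:10]2/CCC[C:7]2=[CH2:8])c1` puts a benzene ring bearing a cyano group on C5, the nitrile carbon, which is joined through N2 to N1. N2 carries the formal positive charge and N1 the formal negative one. N1 is bonded to C10, and C10 is doubly bonded to C7, which bears the methyl group C8, one of whose hydrogens is H8. The ring holding this double bond has five members. On the right, the former H8 stands on C5, and C8 is a methylene end. H8-C5 forms and H8-C8 breaks. C8-C7 rises to a double bond, C10-N1 rises to a double bond, C5-N2 drops to a double bond and C7-C10 drops to a single bond, in the same step.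

The step drawn here, read from left to right, is a [1,6] shift of hydrogen from a methyl group, cis to the dipole on the far carbon of the vinyl group, to the nitrile carbon of an N-vinyl nitrile imine, giving an azine. This shift is one of two rival steps of this nitrile imine, and this calculation does not show it to beat the other, ring closure to a 4H-pyrazole.

How long are H8-C5 and H8-C8 at the saddle point, and how does each compare with its length in the minimum where it exists? The optimised saddle point has a single imaginary frequency of 1331i cm-1 and H8-C5 at 1.38 Å and H8-C8 at 1.35 Å at the transition state. The minima supply H8-C8 at 1.11 Å at the reactant end of the path and H8-C5 at 1.10 Å at the product end of the path.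

For what follows, charges are IAO charges and bond orders are Wiberg bond orders in the IAO basis, at B3LYP-D3(BJ)/def2-SVP. How far has each bond come? The saddle point carries an H8-C5 bond order of 0.43 at the transition state and an H8-C8 bond order of 0.50. On average the two forming and breaking bonds stand at 47% of their change in bond order, and at the transition state, H8-C8 and H8-C5 are about equally far along. The two bonds also show a synchronicity of 0.98 at the transition state. Where does this point lie between reactant and product? The saddle point is central, and the path runs in one stage.

What charge does H8 carry on its way between C8 and C5? The calculation places H8 with a charge of 0.13 e at the reactant end of the path and H8 with a charge of 0.12 e at the transition state.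

How high is the climb? For the energies, unless the sentence names something else, read every energy as free energy (harmonic, 1 M) at ωB97M-V/def2-TZVP on geometries from B3LYP-D3(BJ)/def2-SVP in the gas phase and every barrier as measured from the minimum at the reactant end of the path. In the calculation, the barrier in free energy (harmonic, 1 M) above the minimum at the reactant end of the path in the gas phase, always with the saddle point and the minima on both sides as optimised at B3LYP-D3(BJ)/def2-SVP, comes to 22.5 kcal/mol at B3LYP-D3(BJ)/def2-SVP, 21.4 kcal/mol at B3LYP-D3(BJ)/6-31G(d), 22.9 kcal/mol at B3LYP-D3(BJ)/def2-TZVP, 22.6 kcal/mol at ωB97X-D/6-311+G(d,p) and 23.2 kcal/mol at ωB97M-V/def2-TZVP. Does a change of medium move the barrier? Going from the gas phase to the SMD (solvation model based on density) continuum model of acetonitrile at B3LYP-D3(BJ)/def2-SVP, in electronic energy, moves the barrier, counted from the reactant at its lowest located minimum, by 0.2 kcal/mol: the two values count as about the same. And where does the step end? The path closes with a reaction energy that comes to -29.5 kcal/mol in free energy (harmonic, 1 M) between the minima at the two ends of the path at ωB97M-V/def2-TZVP//B3LYP-D3(BJ)/def2-SVP in the gas phase.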